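A: Start from the drawn reactant, `N[CH:3]1[NH:1][CH2:7]CN[CH:4]1O`. It is a saturated six-membered ring holding two nitrogen atoms. C3 bears an amino group and is bonded to N1 and to C4. C4 bears the hydroxyl group and is bonded to the other ring nitrogen. On the far side of N1 sits C7, a methylene carbon that carries H7.

B: And the product, `N[CH-:3]/[NH+:1]=[CH:7]\CN[CH2:4]O`, is an open chain. Which bonds does that demand?

A: C4-C3 breaks, and with it the six-membered ring opens. C7-H7 breaks and C4-H7 forms, so H7 passes from C7 to the carbon that carries the hydroxyl group. C7-N1 rises to a double bond. As drawn, N1 ends with a positive formal charge and C3 with a negative one, still bearing its amino group.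

B: So H7 crosses from one neighbour of N1 to a carbon two atoms beyond N1. Which atoms take part at the saddle point?

A: C3, N1, C7, H7 and C4. At the saddle point these reacting atoms form a ring of five.

B: Then the questions are plain. How high is the barrier at the level where the geometries were optimised? What do the other levels make of it on those same structures? Before any energy, state the convention.

A: Gladly: what follows is electronic energy at B3LYP-D3(BJ)/def2-SVP in the gas phase wherever nothing else is named, with each barrier counted from the minimum at the reactant end of the path. For this hydrogen shift with ring opening, with the saddle point and the minima on both sides kept as optimised at B3LYP-D3(BJ)/def2-SVP, the barrier in electronic energy above the minimum at the reactant end of the path in the gas phase comes to 79.0 kcal/mol at B3LYP-D3(BJ)/def2-SVP, 78.3 kcal/mol at B3LYP/def2-SVP, 88.9 kcal/mol at M06-2X/def2-TZVP and 90.3 kcal/mol at ωB97M-V/def2-TZVP.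

B: Take them one after another. What does the dispersion term do?

A: For that comparison, at B3LYP-D3(BJ)/def2-SVP, in electronic energy, the D3(BJ) dispersion term moves the barrier, counted from the minimum at the reactant end of the path, by 0.7 kcal/mol, which counts as about the same.

B: Next the two levels with the other basis set. What about the first of them?

A: There, set against B3LYP-D3(BJ)/def2-SVP, M06-2X/def2-TZVP//B3LYP-D3(BJ)/def2-SVP raises the barrier, counted from the minimum at the reactant end of the path, by 9.9 kcal/mol, both in electronic energy in the gas phase.

B: And the remaining one?

A: For it, set against B3LYP-D3(BJ)/def2-SVP, ωB97M-V/def2-TZVP//B3LYP-D3(BJ)/def2-SVP raises the barrier, counted from the minimum at the reactant end of the path, by 11.3 kcal/mol, both in electronic energy in the gas phase.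

B: What of the open chain against the ring?

A: At the geometry's own level the calculation finds a 39.5 kcal/mol reaction energy in electronic energy between the minima at the two ends of the path at B3LYP-D3(BJ)/def2-SVP in the gas phase. The single points yield a 38.5 kcal/mol reaction energy in electronic energy between the minima at the two ends of the path at B3LYP/def2-SVP//B3LYP-D3(BJ)/def2-SVP in the gas phase, then a 44.6 kcal/mol reaction energy in electronic energy between the minima at the two ends of the path at M06-2X/def2-TZVP//B3LYP-D3(BJ)/def2-SVP in the gas phase, and finally a 47.6 kcal/mol reaction energy in electronic energy between the minima at the two ends of the path at ωB97M-V/def2-TZVP//B3LYP-D3(BJ)/def2-SVP in the gas phase.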